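Problem. An oxime ether rearranges to a nitrone in one step: `C/C=[N:1]/[O:7][CH2:9]O>>C/C=[N+:1](/[O-:7])[CH2:9]O`. How high is the barrier, and what is the reaction energy? The convention for the answer: what follows is electronic energy at B3LYP-D3/TZVP in the gas phase wherever nothing else is named, with each barrier counted from the reactant as the data set optimised it on its own. The energies are the RGD1 data set's own, at B3LYP-D3/TZVP; the set assigned the saddle point to this reaction with a trained classifier and reports no path followed from it at a DFT level; bond orders and charges are ours, at B3LYP-D3(BJ)/def2-SVP on the data set's geometries.

Solution. Read the drawn structures side by side. In the reactant `C/C=[N:1]/[O:7][CH2:9]O`, the methylene carbon C9 carries a hydroxyl group and is bonded to O7, and O7 is bonded to the imine nitrogen N1. In the product `C/C=[N+:1](/[O-:7])[CH2:9]O`, the same carbon is bonded to N1, which now has a formal positive charge, and O7 has a formal negative charge. The nitrogen-oxygen bond is drawn single on both sides. So two bonds change: C9-N1 forms and C9-O7 breaks. The three reacting atoms C9, N1 and O7 make up a ring of three at the saddle point, with the carbon bridging its two neighbours.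

What would one expect from the structures alone? The forecaster reasoned that the hydroxyl group on the migrating carbon could steady some positive character there, and that this should keep the barrier from being extreme. The forecaster argued that the bridged three-atom arrangement would give poor overlap on both sides and should be costly. It reasoned that the lone pair of the nitrogen would get no special help from the imine carbon. The forecaster thought the charge-separated product should lie above the neutral reactant, so that the new bond to nitrogen should be somewhat shorter than the breaking bond to oxygen, with both expected to be stretched.

Now the geometry. The saddle point of the calculation has 2.12 Å for C9-N1 and 2.11 Å for C9-O7 at the transition state. On the new bond, the forecast of 1.90 Å for C9-N1 came out 0.22 Å too short. On the old bond, the forecast of 2.00 Å for C9-O7 came out 0.11 Å too short, which counts as a hit.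

How far has each bond come? A word on terms: by bond order is meant the Wiberg bond order in the IAO basis, by charge the IAO charge, at B3LYP-D3(BJ)/def2-SVP on the data set's geometries. The calculation gives a bond order of 0.26 for C9-N1 at the transition state and a bond order of 0.29 for C9-O7. As shares of the whole change, C9-N1 has made 29% of its change in bond order, and C9-O7 has made 75% of its change in bond order. On the comparison of the two: C9-O7 is further along than C9-N1 at the transition state. On the average, the two forming and breaking bonds have made 52% of their change in bond order on average at the transition state, and the transition state is central.

Where does the charge sit in this arrangement? The calculation puts a charge of 0.17 e on C9 at the transition state, with a charge of -0.56 e on O7 and a charge of -0.06 e on N1.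

That leaves the energies. For the forward step the calculation gives a barrier of 66.6 kcal/mol in electronic energy at B3LYP-D3/TZVP in the gas phase (above the reactant as the data set optimised it on its own). On this number, the blind forecast of 41.0 kcal/mol for the barrier in electronic energy at B3LYP-D3/TZVP in the gas phase (above the reactant as the data set optimised it on its own) came out 25.6 kcal/mol too low. For the balance between the two sides it gives a reaction energy of 9.3 kcal/mol in electronic energy at B3LYP-D3/TZVP in the gas phase (between the molecules of the two sides, each as the data set optimised it on its own). The way back from the nitrone has a 57.3 kcal/mol reverse barrier in electronic energy at B3LYP-D3/TZVP in the gas phase (above the product as the data set optimised it on its own).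

In short: a barrier of 66.6 kcal/mol in electronic energy at B3LYP-D3/TZVP in the gas phase (above the reactant as the data set optimised it on its own); a reaction energy of 9.3 kcal/mol in electronic energy at B3LYP-D3/TZVP in the gas phase (between the molecules of the two sides, each as the data set optimised it on its own).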